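`O=[C:2]1[O:5][C@H:7]2[CH:9]=[CH:4][C@:10]1(C(F)(F)F)[C:11](c1ccco1)=[CH:1]2`

Two bonds have to break, C10-C2 and C7-O5, in `O=[C:2]1[O:5][C@H:7]2[CH:9]=[CH:4][C@:10]1(C(F)(F)F)[C:11](c1ccco1)=[CH:1]2>>O=[C:2]=[O:5].FC(F)(F)[c:10]1[cH:4][cH:9][cH:7][cH:1][c:11]1-c1ccco1`. The step drawn here, read from left to right, is a retro-Diels-Alder loss of carbon dioxide from the bicyclic adduct of a 2-pyrone and an alkyne.

Left side: one molecule, a bicycle with bridgeheads C7 and C10 and three two-atom bridges between them. One bridge is C2 and O5, the other two are the alkene pairs C9, C4 and C11, C1. C2 bears a carbonyl oxygen, and O5-C2 is the ester bond of a lactone. Right side: two molecules. One is carbon dioxide, made up of C2, O5 and that carbonyl oxygen. The other is a substituted benzene, its six-membered ring running C10, C4, C9, C7, C1, C11. At the reacting atoms, C10 bears the trifluoromethyl group and C7 one hydrogen. C11, next to C10, bears a furan ring joined through the carbon beside the furan oxygen. C7 and C10 are stereocentres on the left and plain ring carbons on the right. No bond on the right joins atoms that stood apart on the left. O5-C2 rises to a double bond, one of the two carbon-oxygen double bonds of carbon dioxide. C10-C4, C10-C11, C9-C7 and C7-C1 are drawn single on the left and gain double-bond character in the benzene ring. C4-C9 and C11-C1 are drawn double on the left and are bonds of that same ring on the right.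

Throughout this class one molecule becomes two; both reaction energies are differences between the separate, relaxed molecules of the two sides, product side less reactant side; geometries, harmonic frequencies and energies are all computed at B3LYP-D3(BJ)/def2-SVP in the gas phase. A correction of -1.6 kcal/mol leads from this step's reaction energy of -49.1 kcal/mol in electronic energy to -50.7 kcal/mol with zero-point energy. Every vibration keeps some energy even at absolute zero, its zero-point energy; where one molecule splits, some of its vibrations turn into translation and rotation of the two parts, which takes from the product side's zero-point energy. Over 8,144 computed steps of every class in which one molecule becomes two (up to 24 non-hydrogen atoms), the middle one of the corrections is -3.8 kcal/mol; four in five stay between -5.0 kcal/mol and -2.4 kcal/mol; so a step of no known class is estimated by its electronic reaction energy less 3.8 kcal/mol, with 1.4 kcal/mol as the margin. In this class by itself 367 steps are counted: a median correction of -2.1 kcal/mol, with four in five from -2.4 kcal/mol to -1.6 kcal/mol; the step told here stands at the upper end of that range. For a further step of the class: take 2.1 kcal/mol off its electronic reaction energy to obtain the one with zero-point energy; margin 0.5 kcal/mol, that range's farthest reach from its median; such a margin covers the correction alone and says nothing of how accurate either reaction energy is. On this step, by the count of molecules alone, -49.1 kcal/mol less 3.8 kcal/mol gives -52.9 kcal/mol, 2.2 kcal/mol from the computed -50.7 kcal/mol: outside the count's margin of 1.4 kcal/mol. By the class's median, -49.1 kcal/mol less 2.1 kcal/mol, the estimate for this step is -51.2 kcal/mol: a gap of 0.5 kcal/mol to the computed -50.7 kcal/mol, inside the class's margin of 0.5 kcal/mol; the nearer estimate is the class's.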